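What exactly is "the barrier" of this step, `C[C:1]1=[C:6](c2ccncc2)[CH2:8][C:2](=O)[O:3][CH2:7]1>>C[C:1]([C:6](c1ccncc1)=[CH2:8])=[CH2:7].O=[C:2]=[O:3]`, when one saddle point can be quoted as several numbers?

Begin with the bonds. C8-C2 breaks and C7-O3 breaks, and those are the only two bonds that are lost outright. C8-C6 rises to a double bond, C1-C7 rises to a double bond and O3-C2 rises to a double bond, while C6-C1 drops to a single bond. The ring that falls apart has six atoms, one of them oxygen, and its double bond carries a methyl group at one end and a pyridine ring at the other. Read the two sides of the arrow and you see C2 leave with both of its oxygens, while C7, C1, C6 and C8 remain as a chain of four carbons. The step drawn here, read from left to right, is a retro-hetero-Diels-Alder loss of carbon dioxide from a 3,6-dihydro-2-pyranone to a diene.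

Three questions are open. How high does the saddle point stand above the reactant? How far does that height move when the geometries stay and only the method for the energy changes? And where does the path end relative to its start?

What follows is electronic energy at ωB97M-V/def2-TZVP on geometries from B3LYP-D3(BJ)/def2-SVP in the gas phase wherever nothing else is named, with each barrier counted from the reactant at its lowest located minimum. The saddle point of this step carries a barrier in electronic energy above the reactant at its lowest located minimum at ωB97M-V/def2-TZVP//B3LYP-D3(BJ)/def2-SVP in the gas phase that comes to 45.2 kcal/mol.

Now the method. Keep every structure exactly as it is and recompute only the energy. With the saddle point and the minima on both sides kept as optimised at B3LYP-D3(BJ)/def2-SVP, the barrier in electronic energy above the reactant at its lowest located minimum in the gas phase comes to 39.2 kcal/mol at B3LYP-D3(BJ)/def2-SVP, 39.4 kcal/mol at B3LYP/6-31G(d), 43.1 kcal/mol at ωB97X-D/6-311+G(d,p), 44.4 kcal/mol at ωB97X-D/def2-TZVP and 45.2 kcal/mol at ωB97M-V/def2-TZVP. Each of these methods can also be set against the one that produced the geometries. Taking them one at a time, going from B3LYP-D3(BJ)/def2-SVP to B3LYP/6-31G(d)//B3LYP-D3(BJ)/def2-SVP, in electronic energy in the gas phase, moves the barrier, counted from the reactant at its lowest located minimum, by 0.2 kcal/mol, which counts as about the same. Next, going from B3LYP-D3(BJ)/def2-SVP to ωB97X-D/6-311+G(d,p)//B3LYP-D3(BJ)/def2-SVP, in electronic energy in the gas phase, raises the barrier, counted from the reactant at its lowest located minimum, by 3.9 kcal/mol. Then, going from B3LYP-D3(BJ)/def2-SVP to ωB97X-D/def2-TZVP//B3LYP-D3(BJ)/def2-SVP, in electronic energy in the gas phase, raises the barrier, counted from the reactant at its lowest located minimum, by 5.2 kcal/mol.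

That leaves the end of the path: how do the two sides of the arrow compare in energy? The step has a -0.4 kcal/mol reaction energy in electronic energy between the minima at the two ends of the path at B3LYP-D3(BJ)/def2-SVP in the gas phase. The step shows a 0.0 kcal/mol reaction energy in electronic energy between the minima at the two ends of the path at ωB97M-V/def2-TZVP//B3LYP-D3(BJ)/def2-SVP in the gas phase.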